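`C1C(=O)N[C@@H]2CN(C(N3CC(OCc4c([c:5]c(OC(F)(F)F)cc4)OC[CH:4]=[CH2:6])C3)=O)CC[C@@H]2O1`

The bonds to look for are C6-C5 and C6-C4, in this reaction as drawn: `C1C(=O)N[C@@H]2CN(C(N3CC(OCc4c([c:5]c(OC(F)(F)F)cc4)OC[CH:4]=[CH2:6])C3)=O)CC[C@@H]2O1>>O(c1ccc(c2[c:5]1[CH2:6][CH:4]CO2)COC1CN(C(N2C[C@H]3NC(CO[C@H]3CC2)=O)=O)C1)C(F)(F)F`. C6-C5 forms, and this new bond closes the ring. C6-C4 turns into a single bond. As drawn, no bond breaks.

The drawing shows a six-membered ring closure by an aryl radical on an allyl group.

What surrounds the reacting atoms? In the reactant, C5 is a carbon of the benzene ring that carries neither a hydrogen nor a substituent. One of its neighbours in that ring bears the trifluoromethoxy group. The other bears the ether oxygen, and a methylene group links that oxygen to C4. C6 is the terminal methylene of the double bond. In the product, C4 is the carbon with the open valence, bonded to that methylene, to C6 and to one hydrogen.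

How near have C6 and C5 come at the transition state, and how much has C6-C4 stretched? The optimised structure shows a C6-C5 separation of 2.30 Å in the transition state beside C6-C4 at 1.35 Å at the transition state. The double bond of the reactant has a C6-C4 distance of 1.32 Å at the reactant end. The new ring of the product has C6-C5 at 1.51 Å at the product end of the path and a C6-C4 distance of 1.48 Å at the product end of the path.

How high is the climb to the transition state? For the energies, the scale is gas-phase electronic energy, from the reactant-side minimum. Both geometries and energies stem from a neural network potential named OrbMol v2. For this ring closure the calculation arrives at a barrier that comes to 6.1 kcal/mol. One starting conformer underlies the barrier.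

And how do the two sides of the step compare? This step carries a -41.2 kcal/mol reaction energy between the minima at either end. The potential approximates ωB97M-V/def2-TZVPD.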